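`CN(C)C(=O)C[N+:6]([B-:4](F)(F)[CH2:7][CH:5]=[CH2:8])=[CH2:2]`

C8-C2 has to be made and C7-B4 has to be broken in `CN(C)C(=O)C[N+:6]([B-:4](F)(F)[CH2:7][CH:5]=[CH2:8])=[CH2:2]>>CN(C)C(=O)C[N:6]([B:4](F)F)[CH2:2][CH2:8][CH:5]=[CH2:7]`.

The step drawn here, read from left to right, is a transfer of the allyl group from boron to the imine carbon within the adduct of an allylborane with an imine, over a ring of six, giving an aminoborane.

What sits at the boron and the nitrogen of the reactant? B4 bears a formal negative charge, two fluorines, C7 and N6. N6 bears a formal positive charge and is doubly bonded to C2, a methylene end. Its third substituent is a methylene group joined to the carbonyl carbon of the dimethylamide group.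

How is the allyl group built? C7 is the methylene end on boron, C5 is the middle carbon, and C8 is the methylene end that is doubly bonded to C5.

Which other drawn bonds change? C8-C5 drops to a single bond, C5-C7 rises to a double bond, and N6-C2 drops to a single bond.

What is new in the product? C2 now bears C8, so N6 carries a chain of four carbons that ends in a vinyl group. B4 has lost its carbon substituent, and neither B4 nor N6 has a formal charge.

How do the reacting atoms lie at the saddle point? They form a ring of six atoms in the boat form.

Gas phase, electronic energies, barriers from the reactant at its lowest located minimum; the geometries come from B3LYP-D3(BJ)/def2-SVP.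

13.2 kcal/mol at M06-2X/def2-TZVP, 14.3 kcal/mol at ωB97M-V/def2-TZVP: this step's barrier moves by +1.1 kcal/mol between the two.

The moves of 192 steps computed alike in its class have the median +0.9 kcal/mol; eight of ten moves range from +0.5 kcal/mol to +1.2 kcal/mol: this step lies inside that span.

For a next step computed alike, put the ωB97M-V/def2-TZVP barrier at the M06-2X/def2-TZVP barrier plus the class's median, allowance 0.4 kcal/mol: eight of ten or more of the counted steps lay inside.

The bare distance between this step's two barriers is 1.1 kcal/mol; once the median is added the distance is 0.2 kcal/mol (the sum: 14.1 kcal/mol): within the allowance.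

This step belongs to the 192 steps counted.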